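The question: what number is "the barrier" of this step, and how does it change with the kind of energy and with the zero of the count?

The step as drawn is `c1(-c2nc(c(o2)C)CCOc2ncc(C[C@H](C(C)(C)C)[C:6](=O)[O-:9])cc2)ccccc1.[CH3:4][Cl:2]>>[CH3:4][O:9][C:6](=O)[C@H](Cc1cnc(cc1)OCCc1nc(oc1C)-c1ccccc1)C(C)(C)C.[Cl-:2]`. In the substrate, O9 carries the formal negative charge and sits on C6, which also bears the carbonyl oxygen. C6 is bonded to a carbon that holds a tert-butyl group and a methylene group. That methylene leads to a pyridine ring, and an ether chain joins this ring to an oxazole ring carrying methyl and phenyl groups. In the chloromethane, C4 bears three hydrogens and Cl2. Between the two sides O9-C4 forms and C4-Cl2 breaks, and Cl2 leaves as chloride.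

The change drawn is an SN2 attack on an alkyl halide by a carboxylate.

How high does the barrier lie, in which kind of energy, and counted from where? For a first figure, values are gas-phase electronic energy, counted from the separated molecules, where nothing else is named. Geometries and energies rest on OrbMol v2, a neural network potential. On this convention the step has a 3.8 kcal/mol barrier, in electronic energy, above the separated molecules. The barrier comes from a single initial conformer.

What changes with the kind of energy? In the treatment of low modes after Grimme, each vibration's entropy lies between that of a harmonic oscillator and that of a free rotor, the softer vibrations closer to the rotor, while zero-point energy and enthalpy stay harmonic. The barrier counted from the separate molecules goes up by 12.7 kcal/mol as free energy (1 atm, 298 K, Grimme's treatment of low modes) is used instead of electronic energy. The figure now reads as a 16.5 kcal/mol barrier, in free energy, above the isolated molecules.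

What changes with the zero? The two partners offer a second one. The electronic barrier is 11.7 kcal/mol higher from the complex of both partners than from the separate molecules. That second count comes to a 15.5 kcal/mol barrier, in electronic energy, above the complex of the two partners. Its counterpart is a 17.0 kcal/mol barrier, in free energy, above the complex of both partners. The potential approximates ωB97M-V/def2-TZVPD.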